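Question: in the step `CC(C)C[C@@H:4]1[CH:6]=[CH:1][CH2:8][S:2]1(=O)=O>>CC(C)C/[CH:4]=[CH:6]\[CH:1]=[CH2:8].O=[S:2]=O`, how far along its path does the saddle point lie, how does that go with the reaction energy, and does this step go with its class?

The bonds to be broken are C4-S2 and C8-S2, the two links that tie the sulfur atom to carbon. No bond forms between atoms that were apart in the reactant. The step drawn here, read from left to right, is a cheletropic loss of sulfur dioxide from a 3-sulfolene to a diene.

The reactant is `CC(C)C[C@@H:4]1[CH:6]=[CH:1][CH2:8][S:2]1(=O)=O`, a single molecule built on a five-membered ring of S2, C4, C6, C1 and C8. The step turns this one molecule into two. S2 is a sulfone sulfur and carries two oxygen atoms, each doubly bonded to it, and these two oxygens stay on it through the step. It departs with both of them as the small product `O=S=O`. The four ring carbons remain joined as an open chain in the order C4, C6, C1, C8, and this chain is the diene `C=C/C=C\CC(C)C`.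

Three carbon-carbon bonds change their order along that chain. C4-C6 rises to a double bond. C1-C8 rises to a double bond. C6-C1 drops to a single bond, and it is the one double bond of the ring as drawn.

The two carbons bound to sulfur carry different groups. C4 is a stereocentre in the reactant and bears one hydrogen and an isobutyl group, attached through its methylene carbon, which is joined in turn to a carbon with two methyl groups. C8 is a plain methylene carbon with two hydrogens and no substituent. C6 and C1, the two inner carbons, each carry one hydrogen. In the diene as drawn, C4 keeps its hydrogen and its isobutyl group and is no longer a stereocentre, and the isobutyl group and C1 stand on the same side of C4-C6. C8 is the unsubstituted methylene end of the diene.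

Counted from the minimum at the reactant end of the path, the energies are electronic, at B3LYP-D3(BJ)/def2-SVP in the gas phase; how far a bond has come is measured by the share made of its change in Wiberg bond order from end to end of the path. 21.4 kcal/mol up to the saddle point, +0.4 kcal/mol from end to end of the path. The saddle point in numbers: C4-S2 2.34 Å (bond order 0.33) and C8-S2 2.35 Å (bond order 0.33). At the saddle point the two breaking bonds have come 57% of their way on the mean; its class, 408 steps computed alike, has a median of 54%, with eight of ten from 50% to 58%: this step lies at the upper edge of that span, within a point of its end. Up to a reaction energy of +1.1 kcal/mol, their median, these steps make up the half with the lower reaction energies, with saddle points at a median of 54%; the other half at 55%: within a point of each other: in this class the two halves do not part; this step is of the half with the lower reaction energies. Its class beside two others computed alike, in the order of their median reaction energies; each gives that median and the median of how far the bonds have come at the saddle points: an intramolecular Diels-Alder reaction, 166 steps: -36.3 kcal/mol, 35%; a transfer of two hydrogens from formic acid to a carbonyl group, drawn as one step, 66 steps: -17.7 kcal/mol, 42%; this step's class, 408 steps: +1.1 kcal/mol, 54%. Eight of ten or more of the steps of this step's class keep within 4 points of its median; allow for as much on a next step of the class. With the geometries unchanged, a better level, ωB97M-V/def2-TZVP, gives this step a barrier of 35.7 kcal/mol. For steps of this kind ωB97M-V/def2-TZVP puts the reaction energy about 13 kcal/mol higher than B3LYP-D3(BJ)/def2-SVP does, which would make it about +13 kcal/mol for this step. At ωB97M-V/def2-TZVP the median reaction energy for this step's class would be about +14 kcal/mol in place of +1.1 kcal/mol.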